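I start with the frontier orbitals of the two molecules in `[CH:2]#[N+:6][O-:4].COC(=O)[C:5]#[N:1]>>COC(=O)[c:5]1[o:4][n:6][cH:2][n:1]1`. Partner A is `[CH:2]#[N+:6][O-:4]`, which bears C2, O4 and N6, and partner B is `COC(=O)[C:5]#[N:1]`, which bears N1 and C5. In the calculation, partner A has the HOMO of partner A at -7.5 eV at B3LYP-D3(BJ)/def2-SVP and the LUMO of partner A at 0.3 eV at B3LYP-D3(BJ)/def2-SVP. Partner B has the HOMO of partner B at -8.9 eV at B3LYP-D3(BJ)/def2-SVP and the LUMO of partner B at -2.1 eV at B3LYP-D3(BJ)/def2-SVP. Which filled orbital sits closest to the other partner's empty one? The gap from the HOMO of partner A to the LUMO of partner B at B3LYP-D3(BJ)/def2-SVP, 5.4 eV, is smaller than the gap from the HOMO of partner B to the LUMO of partner A at B3LYP-D3(BJ)/def2-SVP, 9.2 eV.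

Now I read the structures. The step drawn here, read from left to right, is a 1,3-dipolar cycloaddition of a nitrile oxide to a nitrile. Two bonds have to form: C2-N1 and O4-C5. They close a ring of five atoms. In partner A, N6 sits between C2 and O4, and C2 carries a hydrogen. In partner B, N1 and C5 are the two ends of a triple bond, and C5 carries the ester group. C2-N6 is drawn as a triple bond too. By bond order is meant the Wiberg bond order in the IAO basis, by charge the IAO charge, at B3LYP-D3(BJ)/def2-SVP.

Does the path stop at an intermediate? The path runs in one stage. I go straight to the top of the path. The structure there has lengths of 1.96 Å for C2-N1 and 2.31 Å for O4-C5 at the transition state. The new bonds carry a bond order of 0.37 for C2-N1 and a bond order of 0.19 for O4-C5. Which of the two moves first? Along the path C2-N1 changes before O4-C5. What about the bonds already present in the partners? I find a bond order of 1.40 for N6-O4 at the transition state, a bond order of 2.14 for C2-N6 and a bond order of 2.59 for N1-C5.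

How far along the path is this point? On average the two forming bonds stand at 23% of their change in bond order. The saddle point is early.

What does the climb cost? Energies are given in electronic energy at ωB97M-V/def2-TZVP//B3LYP-D3(BJ)/def2-SVP in the gas phase, unless something else is named, and a barrier is counted from the complex of the two partners. The calculation gives a 19.4 kcal/mol barrier in electronic energy above the complex of the two partners at ωB97M-V/def2-TZVP//B3LYP-D3(BJ)/def2-SVP in the gas phase. Which partner pays for the bending? The electronic distortion energy of partner A at B3LYP-D3(BJ)/def2-SVP in the gas phase, 21.0 kcal/mol, is larger than that of partner B, 1.5 kcal/mol. The two bent partners meet with an electronic interaction energy of -12.0 kcal/mol between the two distorted partners at the transition state at B3LYP-D3(BJ)/def2-SVP in the gas phase. Where does the step end? I land at a reaction energy of -55.5 kcal/mol in electronic energy between the minima at the two ends of the path at ωB97M-V/def2-TZVP//B3LYP-D3(BJ)/def2-SVP in the gas phase.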